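Two bonds have to break in `CC[C@H]1[C@H]([N+](=O)[O-])[C@H:6]2[C:1](=O)[O:9][C@@H:7]1[CH:3]=[CH:4]2>>O=[C:1]=[O:9].CC[C@H]1[C@H]([N+](=O)[O-])[CH:6]=[CH:4][CH:3]=[CH:7]1`, and you can name them at once: C6-C1 and C7-O9. What do those atoms make up? C1 and O9 form the bridge between C6 and C7, and C1 carries its carbonyl oxygen, so the bridge leaves as carbon dioxide. Now read the bonds around them. C6-C4 rises to a double bond, C3-C7 rises to a double bond, C4-C3 drops to a single bond, and O9-C1 rises to a double bond. The six-membered carbon ring stays, with its ethyl and nitro groups, and it ends up with two double bonds.

The step drawn here, read from left to right, is a retro-Diels-Alder loss of carbon dioxide from the bicyclic adduct of a 2-pyrone and an alkene.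

The saddle point and the minima on both sides were optimised at B3LYP-D3(BJ)/def2-SVP in gas phase, and every other level you meet here is a single point on those geometries. So what are your questions? How high is the barrier, and how far does that number differ from level to level?

Read every energy as electronic energy at B3LYP-D3(BJ)/def2-SVP in the gas phase unless the sentence names something else, and every barrier as measured from the reactant at its lowest located minimum. Start with the level of the geometry: the calculation puts the saddle point at a barrier of 31.0 kcal/mol above the reactant at its lowest located minimum, in electronic energy at B3LYP-D3(BJ)/def2-SVP in the gas phase. The first single point gives a barrier of 31.2 kcal/mol above the reactant at its lowest located minimum, in electronic energy at B3LYP/def2-SVP//B3LYP-D3(BJ)/def2-SVP in the gas phase. Change the basis set and you have a barrier of 27.9 kcal/mol above the reactant at its lowest located minimum, in electronic energy at B3LYP-D3(BJ)/def2-TZVP//B3LYP-D3(BJ)/def2-SVP in the gas phase. A new functional on that basis set brings a barrier of 34.3 kcal/mol above the reactant at its lowest located minimum, in electronic energy at PBE0-D3(BJ)/def2-TZVP//B3LYP-D3(BJ)/def2-SVP in the gas phase. The remaining level comes out with a barrier of 38.9 kcal/mol above the reactant at its lowest located minimum, in electronic energy at M06-2X/def2-TZVP//B3LYP-D3(BJ)/def2-SVP in the gas phase.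

And the two ends of the step? Take the separated products against the reactant, in the same order. The level of the geometry gives a reaction energy of -3.1 kcal/mol between the separate, relaxed molecules of the two sides, in electronic energy at B3LYP-D3(BJ)/def2-SVP in the gas phase. Next stands a reaction energy of -9.3 kcal/mol between the separate, relaxed molecules of the two sides, in electronic energy at B3LYP/def2-SVP//B3LYP-D3(BJ)/def2-SVP in the gas phase. The following single point yields a reaction energy of -10.0 kcal/mol between the separate, relaxed molecules of the two sides, in electronic energy at B3LYP-D3(BJ)/def2-TZVP//B3LYP-D3(BJ)/def2-SVP in the gas phase. After that you read a reaction energy of -0.7 kcal/mol between the separate, relaxed molecules of the two sides, in electronic energy at PBE0-D3(BJ)/def2-TZVP//B3LYP-D3(BJ)/def2-SVP in the gas phase. The list closes with a reaction energy of -3.3 kcal/mol between the separate, relaxed molecules of the two sides, in electronic energy at M06-2X/def2-TZVP//B3LYP-D3(BJ)/def2-SVP in the gas phase.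

Now go back to the barrier and take the shifts, each against the level of the geometry. What does the dispersion term do? Here is your answer: at B3LYP-D3(BJ)/def2-SVP, in electronic energy, the D3(BJ) dispersion term moves the barrier, counted from the reactant at its lowest located minimum, by 0.2 kcal/mol, which counts as about the same. What about the basis set? For this saddle point, in electronic energy in the gas phase, the change from B3LYP-D3(BJ)/def2-SVP to B3LYP-D3(BJ)/def2-TZVP//B3LYP-D3(BJ)/def2-SVP lowers the barrier, counted from the reactant at its lowest located minimum, by 3.1 kcal/mol. Turn to the next functional, and in electronic energy in the gas phase, the change from B3LYP-D3(BJ)/def2-SVP to PBE0-D3(BJ)/def2-TZVP//B3LYP-D3(BJ)/def2-SVP raises the barrier, counted from the reactant at its lowest located minimum, by 3.3 kcal/mol. And the remaining one? For the same structures, in electronic energy in the gas phase, the change from B3LYP-D3(BJ)/def2-SVP to M06-2X/def2-TZVP//B3LYP-D3(BJ)/def2-SVP raises the barrier, counted from the reactant at its lowest located minimum, by 7.9 kcal/mol.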